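The step is drawn as `Cl[C:3]1=[CH:2][CH2:6][CH2:8]1>>Cl[C:3]([CH:2]=[CH2:6])=[CH2:8]`, and the one group beyond hydrogen on its reacting atoms is a chlorine atom, bound to C3.

The step drawn here, read from left to right, is an electrocyclic ring opening of a cyclobutene.

What does the reactant consist of? `Cl[C:3]1=[CH:2][CH2:6][CH2:8]1` has a ring of four carbon atoms: C3, C2, C6 and C8 stand in that order around the ring, and C8 closes back onto C3. The ring's double bond is C2-C3, and the other three ring bonds are single.

What does each ring atom carry? C3 bears the chlorine atom and no hydrogen. C2, its partner in the double bond, bears one hydrogen. C6 and C8 are methylene carbons with two hydrogens each. C6 is bound to C2, and C8 is bound to C3, the carbon with the chlorine. The molecule has no further substituent.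

Which bond is lost? C6-C8 breaks: this is the single bond between the two methylene carbons, and with it the ring opens. No new pair of atoms is joined in this step.

What takes the place of that bond? C6-C2 rises to a double bond, C3-C8 rises to a double bond, and C2-C3 drops to a single bond. The product `Cl[C:3]([CH:2]=[CH2:6])=[CH2:8]` is an open chain of four carbons with two double bonds, linked through C2-C3. C6 and C8 stand as methylene ends, C2 bears its hydrogen, and C3 bears the chlorine.

Geometries from B3LYP-D3(BJ)/def2-SVP; on them electronic energies in the gas phase, barriers from the reactant at its lowest located minimum.

This step's barrier reads 38.0 kcal/mol at M06-2X/def2-TZVP and 37.9 kcal/mol at ωB97M-V/def2-TZVP, a move by -0.1 kcal/mol.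

Of its class 208 steps are computed alike: for them that move has a median of +0.3 kcal/mol, and eight of ten lie between 0.0 kcal/mol and +0.9 kcal/mol: this step lies under the lower end of that span.

A small median move, +0.3 kcal/mol: on a next step of this class computed alike allow for 0.6 kcal/mol around the barrier at M06-2X/def2-TZVP with the median added: so near the sum came to the barrier at ωB97M-V/def2-TZVP in eight of ten or more of these steps.

For this step the sum is 38.3 kcal/mol and the barrier at ωB97M-V/def2-TZVP 37.9 kcal/mol: 0.4 kcal/mol apart, within the allowance.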